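`Cl[C:7]([CH:3]=[CH2:6])=[CH2:4].C[CH:8]=[S:5]`

Chlorine on C7, an inner carbon of the diene, and a methyl group on C8, the carbon of the carbon-sulfur double bond: those are the groups at the reacting atoms in `Cl[C:7]([CH:3]=[CH2:6])=[CH2:4].C[CH:8]=[S:5]>>C[C@@H:8]1[CH2:6][CH:3]=[C:7](Cl)[CH2:4][S:5]1`. The step drawn here, read from left to right, is a hetero-Diels-Alder reaction of a diene with a thiocarbonyl compound. The diene is a chain of four carbons, C4, C7, C3 and C6, with C7-C4 and C6-C3 drawn double and C3-C7 drawn single; C4 and C6 are plain methylene ends. C8 also carries a hydrogen. C6-C8 forms and C4-S5 forms. C7-C4 drops to a single bond, C6-C3 drops to a single bond, C8-S5 drops to a single bond, and C3-C7 rises to a double bond. At the saddle point the reacting atoms form a ring of six atoms, endo with respect to the methyl group. The product is a six-membered ring holding S5, and C8 is now a stereocentre bearing the methyl group, a hydrogen, C6 and S5. In the steps of this class two molecules meet at the saddle point; either barrier is a height above the separated molecules; energies, harmonic frequencies and geometries are from B3LYP-D3(BJ)/def2-SVP, each gas ideal, 1 atm, 298.15 K. From electronic to Gibbs free energy a barrier adds three changes: zero-point energy, thermal enthalpy, and entropy times minus the temperature. This step's barrier is 5.4 kcal/mol in electronic energy and 19.9 kcal/mol in free energy: a correction of +14.5 kcal/mol. Taken alone the entropy term amounts to +13.5 kcal/mol; joining two freely moving molecules into one unit at the saddle point trades translation and rotation for vibration. Four in five corrections among 148 counted steps of this class fall between +13.8 kcal/mol and +15.8 kcal/mol; the median is +14.7 kcal/mol; the step told here lies inside that range. Adding 14.7 kcal/mol to the electronic barrier of each of these steps gave the one in free energy to within 1.1 kcal/mol in at least four cases in five: the margin to keep. 5.4 kcal/mol plus 14.7 kcal/mol makes 20.1 kcal/mol; computed: 19.9 kcal/mol; the gap, 0.2 kcal/mol, lies inside the margin.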